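`CC[N+:6](=[CH2:7])[O-:4].CO[CH:3]=[CH2:2]>>CC[N:6]1[CH2:7][C@H:3](OC)[CH2:2][O:4]1`

`c1ccc([N+:6](=[CH2:7])[O-:4])cc1.CO[CH:3]=[CH2:2]>>CO[C@@H:3]1[CH2:7][N:6](c2ccccc2)[O:4][CH2:2]1`

Read from left to right, both reactions drawn here are of one class: each is a 1,3-dipolar cycloaddition of a nitrone to an alkene.

The ethyl member and the phenyl member share one alkene, methyl vinyl ether, `CO[CH:3]=[CH2:2]`, whose methoxy group stands on C3 and whose terminal methylene carbon is C2. They also share the reacting core of the other partner, a nitrone: the methylene carbon C7 is joined by a double bond to the positively charged N6, and N6 carries the negatively charged O4. Two bonds form: C7-C3 joins the methylene end of the nitrone to the methoxy-bearing alkene carbon, and O4-C2 joins the nitrone oxygen to the terminal alkene carbon. No bond is drawn as breaking. C7-N6 drops to a single bond, and C3-C2 drops to a single bond. The one group that differs is the substituent on N6: an ethyl group in the ethyl member, `[CH2:7]=[N+:6]([O-:4])CC`, and a phenyl group in the phenyl member, `[CH2:7]=[N+:6]([O-:4])c1ccccc1`. N6 forms no new bond itself; the group sits directly on it, next to C7 and O4, the two nitrone atoms that form new bonds. Each product is a neutral saturated ring of five atoms, N6, C7, C3, C2 and O4, with the methoxy group on C3 and the varied group on N6: `CCN1C[C@H](OC)CO1` for the ethyl member and `CO[C@H]1CON(c2ccccc2)C1` for the phenyl member.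

One set of geometries, from the gas phase, serves both media; the barriers are given in electronic energy, all of them at B3LYP-D3(BJ)/def2-SVP; gaps of 1.0 kcal/mol or less are left uncalled; both members' barriers are counted from the separated molecules.

In the gas phase the calculation gives 15.8 kcal/mol for the ethyl member and 10.1 kcal/mol for the phenyl member, a gap of 5.7 kcal/mol with the phenyl member as the lower.

For the ethyl member the barrier in a conductor-like polarizable continuum model of acetonitrile is 18.5 kcal/mol, for the phenyl member it is 12.9 kcal/mol; the phenyl member's is the lower by 5.6 kcal/mol.

With the change of medium the ethyl member's barrier moves by +2.7 kcal/mol and the phenyl member's by +2.8 kcal/mol; the gap between the two, counted as the phenyl member's barrier less the ethyl member's, changes from -5.7 kcal/mol to -5.6 kcal/mol, by 0.1 kcal/mol.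

Across 348 counted pairs of 443 reactions in this class, a single barrier moves by a median of 3.1 kcal/mol, the gap of a pair by a median of 0.5 kcal/mol, signs left aside; eight of ten gaps stay within 1.0 kcal/mol; of the 252 pairs with a called gap in the gas phase the order is the same in the conductor-like model of acetonitrile for 222, the other way round for 2 and too close to call for 28; this pair is one of those counted.

Should a further pair of this class come up, the gap in the conductor-like model of acetonitrile is estimated as the gap in the gas phase, plus or minus 1.0 kcal/mol in eight cases of ten; the barriers themselves move at least twice as far: 3.1 kcal/mol in the median against 0.5 kcal/mol; none of these numbers says how accurate the continuum model is.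

Here the gap moves by 0.1 kcal/mol, which is within the allowance of 1.0 kcal/mol; the pair's order holds: the phenyl member has the lower barrier in the gas phase and in the conductor-like model of acetonitrile.

How often such an estimate holds was counted on some computed cases of the class; for further cases it may hold less often.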